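Study notes on one step, as drawn: `C1(=O)[C@@H]([C@H](N(C([CH2:3][Cl:9])=O)[C@H](c2ccc(Cl)cc2)C1)c1ccc(N(C)C)cc1)C.O=C(C[S-:1])OC>>N1(C([CH2:3][S:1]CC(OC)=O)=O)[C@@H](CC(=O)[C@H](C)[C@H]1c1ccc(cc1)N(C)C)c1ccc(Cl)cc1.[Cl-:9]`

The forecaster thought of a single bimolecular attack from the back, in which the sulfur anion would strike C3 and chloride would leave from the far side. In kind, the step is a displacement of chloride from a chloroacetamide by a thiolate. The substrate is built on a six-membered ring that holds the amide nitrogen and a ketone. Outside that ring, C3 sits between the amide carbonyl carbon and Cl9. In the thioglycolate thiolate, S1 bears the negative charge, and a methylene group joins it to the ester group. Two bonds change: C3-S1 forms and C3-Cl9 breaks.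

For the barrier, the forecaster reasoned that part of it would come from giving up the thiolate's contacts with the polarised hydrogens of the substrate. Soft, polarisable sulfur should help, but the neighbouring ester group should leave the thiolate only moderately basic. The adjacent amide carbonyl was expected to help too. The forecaster thought amide delocalisation would make that help weaker than a ketone's. From these points the forecaster inferred a figure for the barrier.

For the lengths, the forecaster expected a clearly exothermic step from forming a carbon-sulfur bond and releasing chloride. It reasoned that this would point to a somewhat early transition state. The forecaster judged that C3-Cl9 would be stretched only moderately there, and that C3-S1 would remain long compared with its final value.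

The source of the geometries and energies is OrbMol v2 (a neural network potential). Gas-phase electronic energy is meant, measured from the complex of the two partners, save where noted.

For the height of this step, the calculation returns an 8.3 kcal/mol barrier. The blind guess of 8.0 kcal/mol for the barrier lay 0.3 kcal/mol too low. The path was followed from a single starting conformer.

Charges and Wiberg bond orders were computed with GFN2-xTB. The two changing bonds carry a C3-S1 bond order of 0.35 in the transition state and a C3-Cl9 bond order of 0.52.

Now the lengths, sulfur side: the calculation finds C3-S1 at 1.82 Å at the path's product end and a C3-S1 distance of 2.51 Å at the transition state. The forecast of 2.58 Å for C3-S1 was 0.07 Å too long.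

On the chlorine side, the computed structures give C3-Cl9 at 1.81 Å at the path's start and a C3-Cl9 distance of 2.17 Å in the transition state. The forecast of 2.25 Å for C3-Cl9 lay 0.08 Å too long. The potential was trained to match ωB97M-V with def2-TZVPD.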